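Two bonds have to form in `O=C(C(F)(F)F)[C:8]#[N+:9][S-:1].C/[N:4]=[CH:2]/CC(F)F>>C[N:4]1[S:1][N:9]=[C:8](C(=O)C(F)(F)F)[C@@H:2]1CC(F)F`: C8-C2 and S1-N4. C8-N9 is drawn triple on the left and double on the right, and C2-N4 drops to a single bond. The step drawn here, read from left to right, is a 1,3-dipolar cycloaddition of a nitrile sulfide to an imine. This way round is computed here as a rival to the other one; whether partners of these two kinds take it in an experiment is not said here.

Partner A is `O=C([C:8]#[N+:9][S-:1])C(F)(F)F`, which bears S1, C8 and N9, and partner B is `C/[N:4]=[CH:2]/CC(F)F`, which bears C2 and N4. In partner A, S1 is bonded to N9 alone and carries the formal negative charge, while N9 carries the formal positive charge. C8 bears a carbonyl group, and that carbonyl carbon bears a trifluoromethyl group. In partner B, N4 bears a methyl group, and C2 bears a hydrogen and a methylene group linked to a difluoromethyl group. The product is a five-membered ring with sulfur and two nitrogens in it.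

Which pairing of filled and empty frontier orbitals lies closer in energy? The gap from the HOMO of partner A to the LUMO of partner B at B3LYP-D3(BJ)/def2-SVP, 6.8 eV, is larger than the gap from the HOMO of partner B to the LUMO of partner A at B3LYP-D3(BJ)/def2-SVP, 3.5 eV.

How far apart are the reacting atoms at the saddle point? The optimised structure has 2.09 Å for C8-C2 and 2.65 Å for S1-N4 at the transition state. The ring closes with C8-C2 at 1.54 Å at the product end of the path and S1-N4 at 1.75 Å.

Lengths alone leave open what has happened to the electrons between these atoms. Charges are IAO charges and bond orders are Wiberg bond orders in the IAO basis, at B3LYP-D3(BJ)/def2-SVP. How far has each new bond come at the saddle point? The bond order of C8-C2 at the transition state, 0.36, is larger than that of S1-N4, 0.26. In the calculation, C8-C2 has made 37% of its change in bond order at the transition state, and S1-N4 has made 28% of its change in bond order. The two old multiple bonds stand at a bond order of 1.98 for C8-N9 and a bond order of 1.60 for C2-N4. Where on the path does this structure lie? This is an early transition state, and the path runs in one stage.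

Now the energies. Unless something else is named, an energy here is a free energy (harmonic, 1 M) at ωB97M-V/def2-TZVP on geometries from B3LYP-D3(BJ)/def2-SVP in the gas phase, and a barrier is counted from the separated molecules. What does it cost to bend each partner into shape, and what comes back from their contact? The electronic distortion energy of partner B at B3LYP-D3(BJ)/def2-SVP in the gas phase, 10.3 kcal/mol, is smaller than that of partner A, 19.2 kcal/mol. The 19.2 kcal/mol of electronic energy to distort partner A, the 10.3 kcal/mol of electronic energy to distort partner B and the electronic interaction energy of -23.6 kcal/mol between them add up to the barrier of 5.9 kcal/mol in electronic energy above the separated molecules at B3LYP-D3(BJ)/def2-SVP in the gas phase.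

How high is the climb in free energy? The calculation gives a barrier of 24.5 kcal/mol in free energy (harmonic, 1 M) above the separated molecules at ωB97M-V/def2-TZVP//B3LYP-D3(BJ)/def2-SVP in the gas phase.

Where does the step end, once the ring stands relaxed? The two sides are separated by a -27.8 kcal/mol reaction energy in free energy (harmonic, 1 M) between the separate, relaxed molecules of the two sides at ωB97M-V/def2-TZVP//B3LYP-D3(BJ)/def2-SVP in the gas phase.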